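We start with what the forecaster had in front of it: the drawn structures, the bonds that change, the level, the medium and the question, and no number of any kind from the calculation. We put the same step on the board as it was drawn: `COC(=O)[C@@H]1[C@@H]([N+](=O)[O-])[C@@H:7]2[N:4]=[N:3][C@H:6]1[CH:5]=[N:9]2>>COC(=O)[C@@H]1[C@@H]([N+](=O)[O-])[CH:7]=[N:9][CH:5]=[CH:6]1.[N:3]#[N:4]`.

As drawn, from left to right, this step is a retro-Diels-Alder loss of dinitrogen from the bicyclic adduct of an azine and an alkene.

Let us read the labels slowly. C6 and C7 are the two bridgeheads of the bicycle, and three bridges run between them. One bridge is the pair N3 and N4, joined by a double bond. A second bridge is C5 and N9, also joined by a double bond, with C5 bonded to C6 and N9 bonded to C7. The third bridge is a pair of saturated carbons: the one bonded to C6 bears the ester group, and the one bonded to C7 bears the nitro group. The drawing tells us what has to go. C6-N3 breaks and N4-C7 breaks. N3 and N4 leave as dinitrogen. In the ring that stays, C6-C5 rises to a double bond, C7-N9 rises to a double bond and N9-C5 drops to a single bond. What remains is a six-membered ring of C5, C6, C7, N9 and the two saturated carbons, with the ester and nitro groups still in their places.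

Now we reason as the forecaster did, from the drawing alone. The forecaster reasoned that forming the triple bond of dinitrogen should make the step strongly downhill. From that it inferred that the transition state should lie early. The forecaster concluded that the two carbon-nitrogen bonds would be only moderately stretched at the crest. It guessed a length for each of them. The forecaster thought that the stability of the departing dinitrogen should make this fragmentation an easy one. The forecaster assumed that the ester and nitro groups would act on the barrier only weakly, through an inductive tightening of the bridgehead bonds. It guessed a figure for the barrier from these thoughts.

Now we turn to the calculation, and to energies. Here the level is ωB97M-V/def2-TZVP//B3LYP-D3(BJ)/def2-SVP in the gas phase, energies are told in electronic energy and a barrier is measured from the minimum at the reactant end of the path, save where something else is named. Between the two ends, the calculation places a -35.5 kcal/mol reaction energy between the minima at the two ends of the path, in electronic energy at ωB97M-V/def2-TZVP//B3LYP-D3(BJ)/def2-SVP in the gas phase. For the crest that separates them, we write down a barrier that comes to 10.2 kcal/mol above the minimum at the reactant end of the path, in electronic energy at ωB97M-V/def2-TZVP//B3LYP-D3(BJ)/def2-SVP in the gas phase. The blind forecast of 23.0 kcal/mol for the barrier in electronic energy above the minimum at the reactant end of the path at ωB97M-V/def2-TZVP//B3LYP-D3(BJ)/def2-SVP in the gas phase came out 12.8 kcal/mol too high.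

Next we look at the geometry of the two breaking bonds, one side of the bridge at a time. The optimised structures give C6-N3 at 1.52 Å at the reactant end of the path, then C6-N3 at 1.85 Å at the transition state. The forecast of 2.12 Å for C6-N3 came out 0.27 Å too long. On the other side of the bridge we have N4-C7 at 1.51 Å at the reactant end of the path, then N4-C7 at 1.79 Å at the transition state. Turning to that second distance, the forecast of 2.18 Å for N4-C7 came out 0.39 Å too long. Set side by side, C6-N3 at the transition state, 1.85 Å, is longer than N4-C7, 1.79 Å.

Distances are only one measure, and we now take up the electrons. By bond order is meant the Wiberg bond order in the IAO basis, by charge the IAO charge, at B3LYP-D3(BJ)/def2-SVP. We go through the charges atom by atom, each at both points. The calculation places C6 with a charge of -0.08 e at the reactant end of the path and C6 with a charge of -0.10 e at the transition state. Its nitrogen partner appears as N3 with a charge of -0.09 e at the reactant end of the path and N3 with a charge of -0.06 e at the transition state. Across the bridge we write N4 with a charge of -0.10 e at the reactant end of the path and N4 with a charge of -0.06 e at the transition state. The last atom on the board is C7 with a charge of 0.04 e at the reactant end of the path and C7 with a charge of 0.04 e at the transition state.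

Then the bonds themselves. The two breaking bonds show a C6-N3 bond order of 0.57 and an N4-C7 bond order of 0.59. The ring holds a C6-C5 bond order of 1.24, a C7-N9 bond order of 1.27 and an N9-C5 bond order of 1.59. The departing pair has an N3-N4 bond order of 2.33. What about the course of the path as a whole? Along the path the bonds change in one stage, and along the path C6-N3 and N4-C7 change together. Counting progress bond by bond, C6-N3 stands at 39% of its change in bond order at the transition state, and N4-C7 stands at 36% of its change in bond order. At the transition state, C6-N3 and N4-C7 are about equally far along. The two breaking bonds have made 37% of their change in bond order on average at the transition state. Where, then, does the crest stand along the path? The blind forecast that the transition state would be early holds: the saddle point is early.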